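The cyano member: `N#C[C:4]([C:7]1=[C:1]([CH3:9])CCC1)=[O:5]>>N#C/[C:4](=[C:7]1\CCC[C:1]1=[CH2:9])[OH:5]`. The isopropyl member: `CC(C)[C:4]([C:7]1=[C:1]([CH3:9])CCC1)=[O:5]>>CC(C)/[C:4](=[C:7]1\CCC[C:1]1=[CH2:9])[OH:5]`. Taken from left to right as drawn, each of the two reactions is a [1,5] sigmatropic shift of hydrogen from a methyl group, cis to the carbonyl group, to the oxygen of an enone or enal, giving a dienol.

The single change between the two structures is the group on C4: the cyano member has a cyano group there, the isopropyl member an isopropyl group. The rest of the drawing reads alike for both reactions. On the left-hand side stands a five-membered carbon ring with one double bond in it. That double bond joins C1 and C7. C1 carries the methyl carbon C9, and H9 is one of the hydrogens on C9. C7 carries the carbonyl carbon C4, whose oxygen is O5. On the right-hand side stands the dienol, with the former H9 on O5 as a hydroxyl group and C9 as a methylene end on C1. The H9-O5 bond is new there, and the H9-C9 bond is gone. C9-C1 rises to a double bond, and C7-C4 rises to a double bond outside the ring. C1-C7 drops to a single bond, and C4-O5 drops to a single bond. The changed group sits directly on C4, an atom whose bonds change, on each side. On the left-hand side C4 is the carbonyl carbon; on the right-hand side it is the carbon bearing the hydroxyl group.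

The reaction energies compared are electronic ones, from the single level B3LYP-D3(BJ)/def2-SVP; the four numbers rest on the structures optimised in the gas phase; two reaction energies within 1.0 kcal/mol of each other are too close to call; otherwise the more negative one is named as the lower; for both members the reaction energy is taken between the reactant and the product, each at its lowest located minimum, right-hand side less left-hand side. In the gas phase the cyano member shows a reaction energy of 9.9 kcal/mol, the isopropyl member one of 13.4 kcal/mol; the difference comes to 3.5 kcal/mol, and the lower value belongs to the cyano member. The cyano member has a reaction energy of 8.8 kcal/mol in a conductor-like polarizable continuum model of acetonitrile, the isopropyl member one of 14.6 kcal/mol; the two differ by 5.8 kcal/mol, with the cyano member the lower. Run the isopropyl member's reaction forwards and the cyano member's backwards, on paper: the energy of that exchange is the isopropyl member's reaction energy less the cyano member's. The step from the gas phase to the conductor-like model of acetonitrile changes the reaction energy of the cyano member by -1.1 kcal/mol and that of the isopropyl member by +1.2 kcal/mol; the difference between the two changes by 2.3 kcal/mol, from +3.5 kcal/mol to +5.8 kcal/mol. For 148 counted pairs from 120 reactions of the class, the median sizes are 1.1 kcal/mol for the shift of a reaction energy and 0.3 kcal/mol for the change of a difference; in eight pairs out of ten the change stays at 0.7 kcal/mol or less; ranking is possible in the gas phase for 89 pairs: in the conductor-like model of acetonitrile the ranking comes out the same in 85, opposite in none, too close to call in 4; the pairs counted for the class include this pair. For one more pair from the class, the difference in the gas phase is kept as the estimate in the conductor-like model of acetonitrile, with 0.7 kcal/mol either way covering eight cases out of ten; the lower member stays the lower in 85 of 89 pairs that can be ranked; a difference changes by 0.3 kcal/mol in the median, a reaction energy on its own shifts by 1.1 kcal/mol: at least twice as much; whether the continuum model is right in itself, these counts do not say. Held against that rule, this pair's difference changes by 2.3 kcal/mol, outside the rule's 0.7 kcal/mol; the ranking is the same both times: the cyano member lies lower in the gas phase and in the conductor-like model of acetonitrile.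

How often such an estimate holds was counted on some computed cases of the class; for further cases it may hold less often.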